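I start at the reactant end, with every bond still as drawn. One partner is `N[CH:4]=[CH2:8]`. It has an amino group on C4 and a double bond from C4 to the methylene carbon C8. The other partner is `C[N:9]=[N+:1]=[N-:5]`. It is a chain of three nitrogens: N9 carries the methyl group, N1 sits in the middle with the formal positive charge, N5 is the terminal atom with the formal negative charge. The product is `C[N:9]1[N:1]=[N:5][CH:4](N)[CH2:8]1`, a ring of five atoms as drawn.

I match atoms. N5 ends up on C4, the carbon with the amino group. N9 ends up on C8. So two bonds form: C4-N5 forms and C8-N9 forms. The alkene bond C4-C8 drops to a single bond. In the nitrogen chain, N9-N1 drops to a single bond. I commit to that bookkeeping: five reacting atoms, C4, C8, N9, N1, N5, closing on each other.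

Now my questions. Does the path pass through one stage or through several? Where on the path does the transition state lie? How far has each of the two new bonds come there? How high is the barrier?

Conventions before numbers. For what follows, bond orders are Wiberg bond orders in the IAO basis. Also, energies are given in electronic energy at B3LYP-D3(BJ)/def2-SVP in the gas phase, unless something else is named, and a barrier is counted from the complex of the two partners.

The course of the path comes before anything else, and the calculation finds that the path runs in one stage.

I walk along it. I pick a point on the climb and look at the two gaps, from N5 to C4 and from N9 to C8: at 27% of the stretch of the path in which the bonds change the electronic energy at B3LYP-D3(BJ)/def2-SVP in the gas phase is 21.2 kcal/mol above the complex of the two partners, with C4-N5 at 2.37 Å (bond order 0.18), C8-N9 at 2.26 Å (0.19).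

Next I want the top. In the calculation, the transition state lies at 41% of the stretch of the path in which the bonds change. I look at the same two contacts at that place: at 41% of the stretch of the path in which the bonds change the electronic energy at B3LYP-D3(BJ)/def2-SVP in the gas phase is 23.4 kcal/mol above the complex of the two partners, with C4-N5 at 2.22 Å (bond order 0.32), C8-N9 at 2.10 Å (0.36). How does that place rate, going by the bonds? Judged by how far the bond changes have come, the transition state is early. Which of the two new bonds has come further at that point? C8-N9 and C4-N5 are about equally far along at the transition state.

I also want each bond's own midpoint. For the bond to the amino-bearing carbon, C4-N5 reaches half of its change at 54% of the stretch of the path in which the bonds change. For the bond to the methylene carbon, C8-N9 reaches half of its change at 51% of that stretch.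

Then I look past the top, toward the ring, at the same two distances and their bond orders: at 76% of the stretch of the path in which the bonds change the electronic energy at B3LYP-D3(BJ)/def2-SVP in the gas phase is 5.5 kcal/mol above the complex of the two partners, with C4-N5 at 1.88 Å (bond order 0.70), C8-N9 at 1.71 Å (0.82).

What remains is the height. The path's own top corresponds to a 23.4 kcal/mol barrier in electronic energy above the complex of the two partners at B3LYP-D3(BJ)/def2-SVP in the gas phase. On the same geometries, the second treatment yields a 27.8 kcal/mol barrier in electronic energy above the complex of the two partners at ωB97M-V/def2-TZVP//B3LYP-D3(BJ)/def2-SVP in the gas phase.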